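Which bonds change in `O=[C:3]1[CH:8]=[C:2](Cl)[C@H:6]1C1CC1>>O=[C:3]=[CH:8]/[C:2](Cl)=[CH:6]\C1CC1`, and how high is the barrier?

Let us start with the groups on the left-hand structure and leave the arrow alone for a moment. C3 is a carbonyl carbon: it holds the oxygen by a double bond. Its neighbour C6 carries one hydrogen and the cyclopropyl group, and the drawing gives C6 a defined configuration. C2 carries the chlorine, and C8 carries one hydrogen. C8 and C2 share the one carbon-carbon double bond of the reactant.

Now walk round the ring. From C3 you go to C8, from C8 to C2, from C2 to C6, and from C6 back to C3. The ring of the reactant has four members, all of them carbon.

Turn to the right-hand structure and go through it bond by bond. The ring is gone, and a chain runs from the oxygen through C3, C8, C2 and C6 to the cyclopropyl group. C3-C6 breaks, the one bond that is lost outright. C3-C8 rises to a double bond, so C3 ends up with double bonds on both sides, to the oxygen and to C8: a ketene end. C8-C2 drops to a single bond. C2-C6 rises to a double bond, with the chlorine on C2 and the cyclopropyl group on C6. As drawn, the cyclopropyl group stands on the same side of that double bond as C8, opposite the chlorine. C6 keeps its hydrogen, and it is no longer a stereocentre. All these changes belong to one step, and reactant and product hold the same atoms.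

The structures stop there, and the height of the barrier has to come from a calculation.

Each number in a solvent rests on single points at the gas-phase geometries, in electronic energy at B3LYP-D3(BJ)/def2-SVP, and is set against the gas phase; the barrier is counted from the minimum at the reactant end of the path; up to 0.5 kcal/mol counts as about the same.

In the calculation, this ring opening has a barrier of 26.2 kcal/mol in the gas phase.

The saddle point joins the closed ring `O=C1C=C(Cl)[C@H]1C1CC1` to the open chain `O=C=C/C(Cl)=C\C1CC1`.

The conductor-like model raises the barrier by 1.7 kcal/mol in acetonitrile and raises it by 0.9 kcal/mol in toluene.

SMD raises the barrier by 1.9 kcal/mol in acetonitrile and raises it by 1.2 kcal/mol in toluene.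

Which of the two continuum models is used, the conductor-like one or SMD, moves the barrier by no more than 0.5 kcal/mol for either solvent.

Charges are IAO charges.

The labelled atoms are the ring carbons as drawn, C3, C8, C2 and C6, and the bonds that change at them are C3-C6, C3-C8, C2-C6 and C8-C2.

The labelled atoms bear 0.18 e more charge, whatever its sign, at the transition state than at the reactant end of the path.

Take 100 steps computed alike whose labelled atoms bear over 0.10 e more charge, signs aside, at the transition state: acetonitrile in the conductor-like model lowers the barrier in 64 of them, leaves it about the same in 21 and raises it in 15; this step is among the 15 with the higher barrier; in SMD acetonitrile raises this step's barrier.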